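`CC(=O)O[C:8]1=[CH:5][CH2:9]S[CH2:4]1>>CC(=O)O[c:8]1[cH:5][cH:9]s[cH:4]1.[H][H]`

`CC[C:8]1=[CH:5][CH2:9]S[CH2:4]1>>CC[c:8]1[cH:5][cH:9]s[cH:4]1.[H][H]`

Read from left to right, both reactions drawn here are of one class: each is a loss of dihydrogen from a five-membered ring (a 1,4-elimination across the ring).

One group separates the two reactions: the acetoxy member carries an acetoxy group on C8, and the ethyl member carries an ethyl group there. The rest of the drawing is shared. Each starting molecule is a dihydrothiophene, a five-membered ring of four carbons and one sulfur. The sulfur is bonded to the two ring methylene carbons, C4 and C9, and the ring's double bond joins C5 and C8. The bonds C4-H4 and H9-C9 break, and H9-H4 forms. Within the ring, C8-C4 and C9-C5 each rise to a double bond, and C5-C8 drops to a single bond. C8 loses no hydrogen. It stands next to C4, one of the two carbons that give up a hydrogen, and two bonds from C9 by way of C5. Each reaction gives dihydrogen and a thiophene with the group still on C8: acetoxythiophene from the acetoxy member, ethylthiophene from the ethyl member.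

No structure is optimised anew for the other kind of energy: geometries and harmonic frequencies are those of B3LYP-D3(BJ)/def2-SVP; the numbers compared are barriers at B3LYP-D3(BJ)/def2-SVP in the gas phase; for either member a barrier is the height above the reactant at its lowest located minimum; two barriers that lie 1.0 kcal/mol or less apart count as too close to call; 298.15 K and 1 atm, ideal gas, are the conditions of the free energies.

The acetoxy member's barrier stands at 61.6 kcal/mol and the ethyl member's at 60.9 kcal/mol in electronic energy: the two lie 0.7 kcal/mol apart, too close to call.

The barriers in free energy are 57.7 kcal/mol for the acetoxy member and 56.6 kcal/mol for the ethyl member: the two lie 1.1 kcal/mol apart, and the ethyl member has the lower barrier.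

The change from electronic energy to free energy moves the acetoxy member's barrier by -3.9 kcal/mol and the ethyl member's by -4.3 kcal/mol; with its sign, as the ethyl member's barrier less the acetoxy member's, the gap reads -0.7 kcal/mol and then -1.1 kcal/mol: a move of 0.4 kcal/mol.

With 213 pairs of 178 reactions of this class counted, 4.1 kcal/mol is the median size of a barrier's move and 0.3 kcal/mol that of a gap's; eight of ten gaps move by 0.6 kcal/mol or less; where the gap is called in electronic energy, in 60 pairs, the order holds in free energy in 41, turns in none and is too close to call in 19; this pair is one of those counted.

Where a further pair of the class comes in, what the gap is in electronic energy serves as the estimate in free energy, and 0.6 kcal/mol is what eight of ten keep within; a barrier by itself moves by 4.1 kcal/mol in the median, at least twice as far as a gap (0.3 kcal/mol); how true the harmonic treatment is lies outside these numbers.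

Here the gap moves by 0.4 kcal/mol and so lies within the 0.6 kcal/mol that eight of ten keep; in electronic energy the two are too close to call; in free energy the ethyl member has the lower barrier.

How often such an estimate holds was counted on some computed cases of the class; for further cases it may hold less often.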